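`C[C@@:2]12[CH:1]=[CH:10][C@@H:3]([C:6](=O)[O:4]1)[CH:8]=[C:7]2C(F)(F)F>>C[c:2]1[cH:1][cH:10][cH:3][cH:8][c:7]1C(F)(F)F.O=[C:6]=[O:4]`

`CO[C:7]1=[CH:8][C@@H:3]2[CH:10]=[CH:1][C@@:2]1(C)[O:4][C:6]2=O>>CO[c:7]1[c:2](C)[cH:1][cH:10][cH:3][cH:8]1.O=[C:6]=[O:4]`

As drawn, from left to right, either reaction is a retro-Diels-Alder loss of carbon dioxide from the bicyclic adduct of a 2-pyrone and an alkyne.

The trifluoromethyl member and the methoxy member share one skeleton: a six-membered carbon ring spanned by a two-atom ester bridge. C2 and C3 are the bridgeheads. C2 carries a methyl group and O4 of the bridge, while C3 carries a hydrogen and C6, the carbonyl carbon of the bridge. The ring holds two carbon-carbon double bonds, C10-C1 and C8-C7. In each reaction C3-C6 breaks and C2-O4 breaks, and no bond forms between atoms that were apart. The bridge leaves as carbon dioxide, in which O4-C6 rises to a double bond. The six ring carbons stay joined and end as a benzene ring. The one change from member to member is the group on C7: a trifluoromethyl group in the trifluoromethyl member, a methoxy group in the methoxy member. C7 keeps its neighbours as drawn. It stands next to C2, which loses O4, and is joined through C8 to C3, which loses C6. Beside carbon dioxide, each member gives a benzene ring with the methyl group on C2 and the varied group on the adjacent C7.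

Both media use one set of geometries, optimised in the gas phase; either member's barrier starts from the reactant at its lowest located minimum; which barrier is the lower is said only for gaps over 1.0 kcal/mol; the barriers are given in electronic energy, all of them at B3LYP-D3(BJ)/def2-SVP.

The trifluoromethyl member comes to a barrier of 12.5 kcal/mol in the gas phase, the methoxy member to one of 13.7 kcal/mol; the gap is 1.2 kcal/mol, and the lower barrier is the trifluoromethyl member's.

The barriers in a conductor-like polarizable continuum model of acetonitrile are 11.4 kcal/mol for the trifluoromethyl member and 11.9 kcal/mol for the methoxy member: the two lie 0.5 kcal/mol apart, too close to call.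

Set against the gas phase, the conductor-like model of acetonitrile moves the trifluoromethyl member's barrier by -1.1 kcal/mol and the methoxy member's by -1.8 kcal/mol; the methoxy member's barrier less the trifluoromethyl member's makes a gap of +1.2 kcal/mol before the change and of +0.5 kcal/mol after, a move of 0.7 kcal/mol.

Among 329 counted pairs that 247 reactions of the class form, a barrier's move has a median size of 1.0 kcal/mol, a gap's move one of 0.4 kcal/mol, and eight of ten gaps move by no more than 0.7 kcal/mol; the order that is called in the gas phase, in 129 pairs, stands in the conductor-like model of acetonitrile in 109, is turned round in none and is too close to call in 20; the class's count takes in this pair too.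

If a further pair of this class is in question, the estimate of the gap in the conductor-like model of acetonitrile is the gap in the gas phase, to within 0.7 kcal/mol in eight cases of ten; the barriers themselves move at least twice as far: 1.0 kcal/mol in the median against 0.4 kcal/mol; how true the continuum model is lies outside these numbers.

With 0.7 kcal/mol, the move of this pair's gap lies within the allowance of 0.7 kcal/mol; and the order that is called in the gas phase cannot be called in the conductor-like model of acetonitrile.

How often such an estimate holds was counted on some computed cases of the class; for further cases it may hold less often.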